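Notes to self on a pair of hydrogen shifts. What the drawings show comes before anything else. The hydrogen member is `C/[CH:7]=[CH:1]/[CH:5]=O>>C[CH2:7][CH:1]=[C:5]=O`, the amino member `C/[CH:7]=[C:1](\N)[CH:5]=O>>C[CH2:7][C:1](N)=[C:5]=O`. In both reactants C5 is the aldehyde carbon and carries H5, C1 sits between C5 and C7, and C7 bears a methyl group. In the product the former H5 sits on C7. C7-H5 forms and C5-H5 breaks. C1-C7 drops to a single bond, and C1-C5 rises to a double bond, which gives the ketene unit. The reacting atoms C5, C1, C7 and H5 form a ring of four atoms at the transition state. The one thing that varies is the group on C1, hydrogen or amino. C1 itself gets no new bond to H5, but it is bonded both to C5 and to C7.

What would one say from the structures alone? The forecaster reasoned that the amino group would conjugate with the double bond and, mistakenly, with the carbonyl group (an amino group on C1 is only cross-conjugated with the carbonyl). It reasoned that this would stabilise the amino reactant and would give that member the greater climb. The forecaster thought a donor on the ketene carbon next to the carbonyl would bring the product nothing useful. It also expected C7 of the amino member to be a poor place for a hydridic H5 to land. The forecaster concluded that every effect would point one way, with the hydrogen member expected to have the barrier that lies beneath the other by some margin.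

Convention for these notes: energies are given in electronic energy at B3LYP-D3/TZVP in the gas phase, unless something else is named, and a barrier is counted from the reactant as the data set optimised it on its own. The energies are the RGD1 data set's own, at B3LYP-D3/TZVP; the set assigned each saddle point to its reaction with a trained classifier and reports no path followed from any of them at a DFT level; bond orders and charges are ours, at B3LYP-D3(BJ)/def2-SVP on the data set's geometries. As to which member lies below: the blind forecast that the hydrogen member would have the lower barrier does not hold: the barrier in electronic energy at B3LYP-D3/TZVP in the gas phase (above the reactant as the data set optimised it on its own) for the amino member, 69.8 kcal/mol, is lower than that for the hydrogen member, 71.5 kcal/mol. For the size of the gap, the blind forecast of 4.0 kcal/mol for the gap by which the hydrogen member would lie below the other, both barriers taken in electronic energy at B3LYP-D3/TZVP in the gas phase (above the reactant as the data set optimised it on its own), came out 5.7 kcal/mol too large. Put directly from one member to the other, the barrier in electronic energy at B3LYP-D3/TZVP in the gas phase (above the reactant as the data set optimised it on its own) of the amino member lies 1.7 kcal/mol below that of the hydrogen member.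

Now the two saddle points, bond by bond. The new bond comes up to begin with: C7-H5 at the transition state of the amino member, 1.49 Å, is shorter than that bond at the transition state of the hydrogen member, 1.58 Å. For the bond that breaks, C5-H5 at the transition state of the amino member, 1.43 Å, is longer than that bond at the transition state of the hydrogen member, 1.39 Å. Within a single member, C5-H5 at the transition state of the hydrogen member, 1.39 Å, is shorter than C7-H5, 1.58 Å, and C7-H5 at the transition state of the amino member, 1.49 Å, is longer than C5-H5, 1.43 Å.

For the bond orders, bond orders are Wiberg bond orders in the IAO basis, at B3LYP-D3(BJ)/def2-SVP on the data set's geometries. In the hydrogen member C7-H5 has made 41% of its change in bond order at the transition state of the hydrogen member, and C5-H5 has made 48% of its change in bond order. In the amino member C7-H5 has made 46% of its change in bond order at the transition state of the amino member, and C5-H5 has made 53% of its change in bond order. On position, the transition state is central in both members.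

The product side is worth a line as well: the reaction energy in electronic energy at B3LYP-D3/TZVP in the gas phase (between the molecules of the two sides, each as the data set optimised it on its own) for the amino member, 16.6 kcal/mol, is higher than that for the hydrogen member, 3.8 kcal/mol.

Does the C7-H5 distance at the transition state go along with the barrier in this pair?

In this pair the lower barrier in electronic energy at B3LYP-D3/TZVP in the gas phase goes with the shorter C7-H5 distance at the transition state.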